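Notes to self on the fragmentation of `[N:10]#[C:6][CH2:8][O:2][CH2:3][C:4]#[N:1]`. Start with what is drawn. An ether oxygen, O2, sits in the middle and carries two methylene groups, C3 and C8. Each methylene carries a cyano group: C3 is bonded to C4, which is triply bonded to N1; C8 is bonded to C6, which is triply bonded to N10. The molecule as drawn is symmetric about O2, but the reaction treats the two arms differently. The whole step is `[N:10]#[C:6][CH2:8][O:2][CH2:3][C:4]#[N:1]>>[N+:10]([N:1]=[C:4]=[CH2:3])#[C-:6].[O:2]=[CH2:8]`. The products are `[C-]#[N+]N=C=C` and `C=O`.

Reading the bonds off the drawings: N1-N10 forms, C8-C6 breaks, C3-O2 breaks. O2-C8 rises to a double bond, which gives the carbonyl fragment. C4-C3 rises to a double bond. N1-C4 goes from a triple bond to a double bond as drawn. C6 ends with a formal negative charge and N10 with a formal positive charge. The reacting atoms N1, C4, C3, O2, C8, C6 and N10 close a ring of seven atoms in the transition state.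

What would one guess from the structures alone? The forecaster reasoned that both nitrile nitrogens are weak donors and that no good leaving group helps. It reasoned that the nitrogen-linked product should be much less stable than the two nitriles it replaces. The forecaster concluded that the barrier should be very high. The transition state was expected to be late, since the step should be strongly uphill. On the sequence, the forecaster expected N1-N10 to change before C3-O2, because the cleavage should only relieve what the new nitrogen-nitrogen contact had built up. From that sequence it expected a path in two stages through one transition state, a ring closure and then a fragmentation.

Conventions, so I do not mix things up when I come back to this: unless something else is named, an energy here is an electronic energy at B3LYP-D3(BJ)/def2-SVP in the gas phase, and a barrier is counted from the minimum at the reactant end of the path. Also, bond orders are Wiberg bond orders in the IAO basis.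

Now along the path, from the reactant end. The thing to look at near the start of the stretch is where the two nitrogens stand and what the two bonds that must break look like there. The calculation gives that at 3% of the stretch of the path in which the bonds change the electronic energy at B3LYP-D3(BJ)/def2-SVP in the gas phase is 40.6 kcal/mol above the minimum at the reactant end of the path, with N1-N10 at 2.30 Å (bond order 0.04), C8-C6 at 1.51 Å (1.01), C3-O2 at 1.72 Å (0.84).

Next question: in which order do the changes come? For each of the three bonds the calculation marks a midpoint. C3-O2 reaches half of its change at 38% of the stretch of the path in which the bonds change. C8-C6 reaches half of its change at 50% of that stretch. N1-N10 reaches half of its change at 56% of that stretch. On the sequence: the blind forecast that N1-N10 would change before C3-O2 along the path does not hold: along the path C3-O2 changes before N1-N10. On the shape of the path: the forecast that the path would run in two stages does not hold: the path has a single stage.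

Where is the top? According to the calculation, the transition state lies at 57% of the stretch of the path in which the bonds change. There, at the transition state, N1-N10 is less advanced than C3-O2. On its position: the blind forecast that the transition state would be late holds: judged by how far the bond changes have come, the transition state is late.

How high is the top? The calculation gives a barrier of 101.9 kcal/mol in electronic energy above the minimum at the reactant end of the path at B3LYP-D3(BJ)/def2-SVP in the gas phase. A single point on the same geometry gives a barrier of 110.9 kcal/mol in electronic energy above the minimum at the reactant end of the path at ωB97M-V/def2-TZVP//B3LYP-D3(BJ)/def2-SVP in the gas phase. On the height: the blind forecast of 78.0 kcal/mol for the barrier in electronic energy above the minimum at the reactant end of the path at B3LYP-D3(BJ)/def2-SVP in the gas phase came out 23.9 kcal/mol too low.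

Finally the product end of the stretch. What to check there is the nitrogen-nitrogen distance, and what remains between the carbonyl fragment and the rest. The calculation gives that at 99% of the stretch of the path in which the bonds change the electronic energy at B3LYP-D3(BJ)/def2-SVP in the gas phase is 81.5 kcal/mol above the minimum at the reactant end of the path, with N1-N10 at 1.37 Å (bond order 1.03), C8-C6 at 2.49 Å (0.10), C3-O2 at 2.52 Å (0.02).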